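Notes for later on one step, starting with the groups at the reacting atoms as they can be read off this drawing: `C[O:5][C:8][O:2]C.CN(C)C(=O)[C:6](C)=[CH2:4]>>CN(C)C(=O)[C@@:6]1(C)[C@:8]([O:5]C)([O:2]C)[CH2:4]1`.

As drawn, from left to right, this step is an addition of a singlet carbene to an alkene (cyclopropanation).

The carbene carbon C8 bears two methoxy groups, one through O5 and one through O2, and it carries no hydrogen and no formal charge. In the alkene, the double bond runs between C4 and C6. C4 is a methylene end with two hydrogens. C6 bears a methyl group and the carbonyl carbon of a dimethylamide group, and it has no hydrogen. The product side is one molecule that holds every atom of both reactants, and nothing splits off. Two bonds form, both at C8: C8-C4 and C8-C6. C4-C6 drops to a single bond, and no drawn bond breaks. C4, C6 and C8 make up a three-membered ring, a cyclopropane. In the product, C8 has four single bonds, two in the ring and two to oxygen. C6 carries four different groups there and is drawn with a defined configuration.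

One set of geometries, optimised at B3LYP-D3(BJ)/def2-SVP, serves both levels; the energies are electronic, in the gas phase; reaction energies are differences between the separate, relaxed molecules of the two sides.

This step's reaction energy reads -42.6 kcal/mol at B3LYP-D3(BJ)/def2-SVP and -33.6 kcal/mol at B3LYP-D3(BJ)/def2-TZVP; that is a shift of +9.0 kcal/mol.

Within the class, over 134 counted steps, shifts run from +8.7 kcal/mol to +10.1 kcal/mol in eight cases of ten, with a median of +9.4 kcal/mol; this step, one of those counted, lies inside that span.

For a further step of this class, the class's rule gives its reaction energy at B3LYP-D3(BJ)/def2-TZVP as the one at B3LYP-D3(BJ)/def2-SVP plus 9.4 kcal/mol, with a margin of 0.7 kcal/mol (how far the span above reaches from its median); it is the shift's spread that the margin measures: how near either level comes to the true value is another matter.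

Applied to this step, the rule turns -42.6 kcal/mol into -33.2 kcal/mol (plus 9.4 kcal/mol); the calculation at B3LYP-D3(BJ)/def2-TZVP has -33.6 kcal/mol, 0.4 kcal/mol away, inside the margin.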